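Which bonds have to be made and which broken in `CC(C)/[CH:2]=[S+:6]/[O-:5].CCS[CH:1]=[CH2:7]>>CCS[C@@H:1]1[C@H:2](C(C)C)[S:6][O:5][CH2:7]1`? C2-C1 forms and O5-C7 forms, and no bond is drawn as breaking. C2-S6 drops to a single bond, and C1-C7 drops to a single bond. C2 stays on S6 and S6 stays on O5, so the new five-membered ring runs through C1, C2, S6, O5 and C7.

As drawn, from left to right, this step is a 1,3-dipolar cycloaddition of a sulfine (a thiocarbonyl oxide) to an alkene. This sulfine has two forms, and this step starts from the one with the larger group on carbon across from the oxygen; its barrier and reaction energy count from that form alone.

To place the groups, partner A is `CC(C)/[CH:2]=[S+:6]/[O-:5]`, which bears C2, O5 and S6, and partner B is `[CH2:7]=[CH:1]SCC`, which bears C1 and C7. C2 carries the isopropyl group, C1 carries the ethylthio group, and C7 is a methylene end.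

Three things have to be known. Do the two new bonds grow in step, or does one run ahead? Which partner gives up electrons? And what does the step cost?

Start at the saddle point, where the reacting atoms form a ring of five atoms in the endo arrangement. The optimised structure has 2.21 Å for C2-C1 and 2.05 Å for O5-C7 at the transition state. The product end has C2-C1 measuring 1.55 Å at the product end of the path and O5-C7 measuring 1.42 Å.

Lengths alone leave the progress of each bond open, and here by bond order is meant the Wiberg bond order in the IAO basis, by charge the IAO charge, at B3LYP-D3(BJ)/def2-SVP. The saddle point carries a bond order of 0.39 for C2-C1 at the transition state and a bond order of 0.39 for O5-C7. At the transition state, C2-C1 and O5-C7 are about equally far along, and along the path C2-C1 and O5-C7 change together. The two forming bonds have made 40% of their change in bond order on average at the transition state, and the transition state is early. The path has a single stage.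

What of C2-S6, C1-C7 and S6-O5 at that point? The same structure has a bond order of 1.28 for C2-S6 at the transition state, a bond order of 1.47 for C1-C7 and a bond order of 1.11 for S6-O5.

Now the direction of electron flow. In the calculation, partner B has given up 0.10 e of charge at the transition state, and partner A has taken up 0.10 e of charge at the transition state.

Before any cost is named, a convention: unless something else is named, an energy here is a free energy (low modes after Grimme, 1 M) at ωB97M-V/def2-TZVP on geometries from B3LYP-D3(BJ)/def2-SVP in the gas phase and a barrier is counted from the separated molecules. The frontier orbitals come next, and the gap from the HOMO of partner A to the LUMO of partner B at B3LYP-D3(BJ)/def2-SVP, 6.9 eV, is larger than the gap from the HOMO of partner B to the LUMO of partner A at B3LYP-D3(BJ)/def2-SVP, 3.9 eV.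

How high is the climb? The calculation gives a 36.6 kcal/mol barrier above the separated molecules, in free energy (low modes after Grimme, 1 M) at ωB97M-V/def2-TZVP//B3LYP-D3(BJ)/def2-SVP in the gas phase.

What does it take, in electronic energy, to bend each partner into shape? Here the electronic distortion energy of partner B at B3LYP-D3(BJ)/def2-SVP in the gas phase, 9.4 kcal/mol, is smaller than that of partner A, 15.6 kcal/mol. The balance closes with the attraction between the partners: the 15.6 kcal/mol of electronic energy to distort partner A, the 9.4 kcal/mol of electronic energy to distort partner B and the electronic interaction energy of -14.4 kcal/mol between them add up to the barrier of 10.6 kcal/mol in electronic energy above the separated molecules at B3LYP-D3(BJ)/def2-SVP in the gas phase.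

Where does the step end? The computed end point is a reaction energy of -14.7 kcal/mol between the separate, relaxed molecules of the two sides, in free energy (low modes after Grimme, 1 M) at ωB97M-V/def2-TZVP//B3LYP-D3(BJ)/def2-SVP in the gas phase.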